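Bonds to make and break, read straight from the drawing: `O=[c:7]1[o:8][c:6](-c2ccccc2)[n:4][n:3]1-c1ccncc1>>O=[C:7]=[O:8].c1ccc([C:6]#[N+:4][N-:3]c2ccncc2)cc1`. As drawn, from left to right, this step is a loss of carbon dioxide from a 1,3,4-oxadiazol-2(3H)-one to a nitrile imine.

Note to self, start with the reactant. It is one five-membered ring, and walking round it gives C7, O8, C6, N4, N3 and back to C7. C7 is the carbonyl carbon: it carries an oxygen outside the ring, which has no label, and its two ring partners are O8 and N3. C6 carries a phenyl group and is drawn with a double bond to N4. N3 carries a pyridyl ring, joined through the ring carbon para to the pyridine nitrogen.

Two bonds break: C6-O8 and N3-C7. No bond forms between atoms that were unbonded in the reactant. The remaining changes are changes of bond order at atoms already bonded. C7-O8 rises to a double bond in the carbon dioxide, where C7 has O8 and the unlabelled oxygen as its two partners, a double bond to each. The other product is an open chain. C6 holds the phenyl group and has a triple bond to N4, which makes C6-N4 a triple bond where the ring had a double bond. N4 is joined to N3, and N3 keeps the pyridyl ring. That chain has two formal charges, plus on N4 and minus on N3.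

Every structure stays as optimised in the gas phase; a solvent model changes the energy alone; a barrier is counted from the reactant at its lowest located minimum; the barriers told here are electronic energies, all at B3LYP-D3(BJ)/def2-SVP. From the gas phase to a conductor-like polarizable continuum model of toluene this step's barrier goes from 52.8 kcal/mol to 51.2 kcal/mol, a shift of -1.6 kcal/mol with the change of medium. Looking at all 111 counted steps of this class, the barrier shifts by a median of -2.1 kcal/mol, in eight of ten steps by -2.8 kcal/mol to -1.4 kcal/mol; this step is one of the counted; it lies within that span. Should a further step of the class come up, the class's rule gives that step's barrier in the conductor-like model of toluene as the one in the gas phase less 2.1 kcal/mol; the margin on that is 0.7 kcal/mol, the span's greatest distance from the median; such a margin leaves the continuum model's own error aside. Carried out on this step, the rule gives 52.8 kcal/mol less 2.1 kcal/mol, that is 50.7 kcal/mol, while the conductor-like model of toluene gives 51.2 kcal/mol, so that 0.5 kcal/mol lies between the two, inside the margin; the barrier in the gas phase, left as it is, lies 1.6 kcal/mol from the value computed in the conductor-like model of toluene.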